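What can I read off this pair of structures, and which bonds differ between the two sides?

Begin with the drawing, `CO[B:4](OC)[CH2:2]/[CH:9]=[CH:7]/Cl.FC(F)[CH:6]=[O:1]>>CO[B:4](OC)[O:1][C@H:6](C(F)F)[C@@H:7](Cl)[CH:9]=[CH2:2]`, and with the groups at the reacting atoms. One starting molecule, `CO[B:4]([CH2:2]/[CH:9]=[CH:7]/Cl)OC`, is a boronic ester: B4 bears two methoxy groups and the methylene carbon C2. C2 is joined to C9, C9 is double-bonded to C7, and C7 bears a chlorine atom. The other starting molecule, `[O:1]=[CH:6]C(F)F`, is an aldehyde: C6 is double-bonded to O1 and bears a difluoromethyl group.

As drawn, from left to right, this step is an allylboration of an aldehyde.

On the product side stands a single molecule, `[CH2:2]=[CH:9][C@H:7](Cl)[C@H:6]([O:1][B:4](OC)OC)C(F)F`, a borate ester. Two bonds are new there. C7-C6 forms, joining the chlorine-bearing carbon to the aldehyde carbon, and B4-O1 forms, joining boron to the aldehyde oxygen. One bond is gone: C2-B4 breaks, and C2 ends up with no bond to boron. In the drawing, C7-C9 drops to a single bond, C9-C2 rises to a double bond, and O1-C6 drops to a single bond. C2 is now the methylene end of a double bond. C6 and C7 are neighbouring stereocentres in the product as drawn, with the oxygen on C6 and the chlorine on C7.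

The two reaction energies told here are taken between the separate, relaxed molecules of the two sides, as the product side's energy less the reactant side's; throughout this class two molecules become one; energies, geometries and harmonic frequencies alike come from B3LYP-D3(BJ)/def2-SVP, gas phase; free energies are for ideal gases at 298.15 K, each species at 1 atm. A correction of +16.4 kcal/mol leads from this step's reaction energy of -53.7 kcal/mol in electronic energy to -37.3 kcal/mol in free energy. Two molecules end as one, so free motion has turned into vibration: the entropy term alone comes to +13.2 kcal/mol; zero-point energy and thermal enthalpy make up the other +3.2 kcal/mol of the correction. Taking every class together, over 22,021 computed steps in which two molecules become one, none larger than 28 non-hydrogen atoms, the median of the corrections is +18.1 kcal/mol and four in five fall between +16.1 kcal/mol and +19.7 kcal/mol; for a step whose class is not counted, that gives: electronic reaction energy plus 18.1 kcal/mol, margin 2.0 kcal/mol. That margin comes from the classes counted, most of them cycloadditions, and does not hold for every class: many steps that join two molecules add only about 15 kcal/mol. For the 98 steps counted in this class alone the correction has a median of +16.9 kcal/mol and spans +15.9 kcal/mol to +18.5 kcal/mol in four cases of five; this step lies inside that range. Knowing the class sharpens the estimate: add 16.9 kcal/mol to the electronic reaction energy of a further step to reach the one in free energy, margin 1.6 kcal/mol, as far as that range reaches from the median; both margins are on the correction between the two kinds of energy, neither on the level's own error. On this step, by the count of molecules alone, -53.7 kcal/mol plus 18.1 kcal/mol gives -35.6 kcal/mol, 1.7 kcal/mol from the computed -37.3 kcal/mol: inside the count's margin of 2.0 kcal/mol. The class's rule yields -53.7 kcal/mol plus 16.9 kcal/mol, that is -36.8 kcal/mol, and leaves 0.5 kcal/mol to the computed -37.3 kcal/mol: inside the class's margin of 1.6 kcal/mol; here the class's rule comes nearer.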